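`[Ru:2]<-1([Cl])([Cl])(=[CH:4]c2ccc(F)cc2)(<-[C]2N(C)C(=C(N2C)C)C)<-[CH2:1]=[CH:3]1CCc1c(O)nc(Nc2ccc3c(c2)CCC3)nc1O`

We begin with what stays the same on both sides of the board: the fluorophenyl group sits on C4, and the chain on C3 ends in a dihydroxypyrimidine that carries an indanylamino group. Let us put the whole step up: `[Ru:2]<-1([Cl])([Cl])(=[CH:4]c2ccc(F)cc2)(<-[C]2N(C)C(=C(N2C)C)C)<-[CH2:1]=[CH:3]1CCc1c(O)nc(Nc2ccc3c(c2)CCC3)nc1O>>[Ru:2]1([Cl])([C@@H:3]([CH2:1][C@H:4]1c1ccc(cc1)F)CCc1c(O)nc(Nc2cc3CCCc3cc2)nc1O)(<-[C]1N(C)C(=C(N1C)C)C)[Cl]`. How do we read the marks around the metal? An arrow shows a ligand atom that lends electrons to the metal, and neighbouring carbons with arrows are held side-on as one unit. What sits on the metal? The ligands of Ru2 at the start include a tetramethyl imidazolylidene carbene and two chloride ligands. We also find the alkene on Ru2, with C1 as its methylene end and C3 as the end that carries the chain, while C4 is the carbene carbon with its aryl group. What happens here is the closure of a four-membered ring from a ruthenium carbene and a bound alkene. Which atoms move? In the drawing C4-C1 forms; the side-on hold of the alkene gives way to a bond from C3 to Ru2. On the product side of the drawing, we trace a ring through Ru2, C3, C1 and C4, and we see stereocentres drawn at C3 and C4. Geometries and energies were produced by OrbMol v2, which is a neural network potential; OrbMol v2 aims to copy ωB97M-V/def2-TZVPD, and a small network trained at that level on similar steps corrected energies and geometries alike. Which electronic state do we assign? The complex was computed as a singlet at all three points. Does C1 keep contact with the metal once the ring is shut? Though it is not drawn, at the end C1 is in contact with Ru2. Now we turn to the shape. How far apart are C4 and C1 as the ring forms? At the top of the barrier C4-C1 is 2.09 Å, in the final form 1.55 Å. How does the carbene link Ru2-C4 respond? At the top of the barrier Ru2-C4 comes to 1.85 Å; it is 1.82 Å in the starting form and 1.97 Å in the final form. And what of the alkene link C3-C1? At the top of the barrier C3-C1 reads 1.41 Å; it is 1.36 Å in the starting form and 1.61 Å in the final form. What does the angle at the metal do? At the top of the barrier the angle C4-Ru2-C3 comes to 96°; it is 112° in the starting form and 88° in the final form. How does the metal hold the former alkene carbons? Ru2-C3 goes from 2.18 Å at the top of the barrier to 1.96 Å in the final form, and Ru2-C1 passes from 2.28 Å at the top of the barrier to 2.20 Å in the final form. What does the step cost? Gas-phase electronic energy is meant, measured from the first minimum. We read off a barrier of 1.8 kcal/mol. The path started from one initial conformer. The second minimum sits 4.2 kcal/mol below the first. The same profile gives 6.0 kcal/mol for the reverse step. In one direction, forward or back, the barrier lies near the method's error. Zero-point energy is left out of the electronic energies. Only this one step of the cycle was calculated.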